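The forecaster could see the structures, the bonds that change, the level and the medium. It could see no number of the calculation. I begin with those structures. Partner A is `N[CH2:1][OH:5]`, which bears C1, H1, O5 and H5, and partner B is `[NH2:8][N:3]=[O:4]`, which bears N3, O4 and N8. I read the drawn change. H1 leaves C1 and lands on N3. H5 leaves O5 and lands on O4. So N3-H1 and O4-H5 form, while H1-C1 and H5-O5 break. C1-O5 rises to a double bond, and N3-O4 drops to a single bond. At the transition state six atoms make the ring: C1, H1, N3, O4, H5 and O5.

Next comes what the forecaster made of this. The forecaster reasoned that H1 would travel as a hydride-like particle toward the electrophilic N3. It reasoned that H5 would travel as a proton between the two oxygens. The forecaster thought the amino group on C1 would ease the departure of H1. It argued that the neighbouring amino nitrogen would make O4 basic and ready for the proton. The forecaster judged the nitroso pi bond weak and the amide carbonyl strong. It concluded that the step would clearly release energy. The forecaster expected an early transition state for that reason. The old bonds should be stretched only slightly, and the new bonds should still be long. H5 should stay close to O5 until the carbon-oxygen double bond had largely developed. The forecaster reasoned that the polarity match and the release of energy would keep the barrier below that of a symmetric transfer between similar partners.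

Now I leave the forecast and go to the calculation. I start with the frontier orbitals. The gap from the HOMO of partner B to the LUMO of partner A at B3LYP-D3(BJ)/def2-SVP, 7.8 eV, is larger than the gap from the HOMO of partner A to the LUMO of partner B at B3LYP-D3(BJ)/def2-SVP, 5.6 eV. Energies are next. Unless something else is named, an energy here is an electronic energy at ωB97M-V/def2-TZVP on geometries from B3LYP-D3(BJ)/def2-SVP in the gas phase, and a barrier is counted from the separated molecules. The whole step carries a -8.4 kcal/mol reaction energy in electronic energy between the separate, relaxed molecules of the two sides at ωB97M-V/def2-TZVP//B3LYP-D3(BJ)/def2-SVP in the gas phase. Now the climb. Keeping the structures of the saddle point and of the minima on both sides as B3LYP-D3(BJ)/def2-SVP gave them, the barrier in electronic energy above the separated molecules in the gas phase is 22.3 kcal/mol at B3LYP-D3(BJ)/def2-SVP, 32.1 kcal/mol at M06-2X/def2-TZVP and 33.9 kcal/mol at ωB97M-V/def2-TZVP. The blind forecast of 21.0 kcal/mol for the barrier in electronic energy above the separated molecules at ωB97M-V/def2-TZVP//B3LYP-D3(BJ)/def2-SVP in the gas phase came out 12.9 kcal/mol too low.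

I move to the saddle point itself. The optimised structure has a single imaginary frequency of 1279i cm-1. Which bonds move in that mode? Of the stretching of the four forming and breaking bonds in the imaginary mode, H1-C1 makes up 47%. Of the stretching of the four forming and breaking bonds in the imaginary mode, N3-H1 makes up 37%.

I take H5 now. I start from H5-O5 measuring 0.98 Å at the reactant end of the path. The saddle point has H5-O5 measuring 1.07 Å at the transition state. The forecast of 1.08 Å for H5-O5 came out 0.01 Å too long, which counts as a hit.

I cross to the oxygen receiving H5. For the new bond I take O4-H5 measuring 0.98 Å at the product end of the path. Back at the saddle point I read O4-H5 measuring 1.40 Å at the transition state. The forecast of 1.40 Å for O4-H5 came out exactly right, which counts as a hit.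

H1 is my next stop. I start from H1-C1 measuring 1.11 Å at the reactant end of the path. The saddle point has H1-C1 measuring 1.39 Å at the transition state. On the nitrogen side I note N3-H1 measuring 1.02 Å at the product end of the path. Back at the saddle point stands N3-H1 measuring 1.26 Å at the transition state.

Lengths are done. Now I need a measure of progress. By bond order is meant the Wiberg bond order in the IAO basis, by charge the IAO charge, at B3LYP-D3(BJ)/def2-SVP. I stay with H1 for one more line. H1-C1 has covered 59% of the way to its product bond order at the transition state, and N3-H1 has covered 58% of the way to its product bond order. Then H5. O4-H5 has covered 25% of the way to its product bond order, and H5-O5 has covered 23% of the way to its product bond order. The heavy atoms remain. The saddle point has a C1-O5 bond order of 1.18, an N3-O4 bond order of 1.29 and an N3-N8 bond order of 1.05. One figure remains for the position of the saddle point. On average the four forming and breaking bonds stand at 41% of their change in bond order. The blind forecast that the transition state would be early does not hold: the saddle point is central.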